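`C[C@H]1[C@H](C=O)[C@@H:5]2[CH:4]=[CH:8][C@H:6]1[C:2](=O)[O:3]2`

Two bonds have to break in this step, C6-C2 and C5-O3: `C[C@H]1[C@H](C=O)[C@@H:5]2[CH:4]=[CH:8][C@H:6]1[C:2](=O)[O:3]2>>O=[C:2]=[O:3].C[C@H]1[C@H](C=O)[CH:5]=[CH:4][CH:8]=[CH:6]1`. The step drawn here, read from left to right, is a retro-Diels-Alder loss of carbon dioxide from the bicyclic adduct of a 2-pyrone and an alkene.

The reactant, `C[C@H]1[C@H](C=O)[C@@H:5]2[CH:4]=[CH:8][C@H:6]1[C:2](=O)[O:3]2`, is a bicyclic lactone built on a six-membered carbon ring that holds one double bond. The ester group forms a bridge across that ring: C6 carries the carbonyl carbon C2, and C5 carries the ester oxygen O3. C5 and C6 each carry a single hydrogen. They are stereocentres in the reactant and double-bond carbons in the product. The carbon next to C5 bears the formyl group, and the carbon next to C6 bears the methyl group.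

On the product side the bridge has left as `O=[C:2]=[O:3]`, carbon dioxide, made up of C2, O3 and the carbonyl oxygen on C2. O3-C2 rises to a double bond. The other product, `C[C@@H]1[CH:6]=[CH:8][CH:4]=[CH:5][C@H]1C=O`, is a cyclohexadiene. In its ring, C4-C5 rises to a double bond and C6-C8 rises to a double bond, while C8-C4 drops to a single bond between them. No atoms that were apart in the reactant become bonded: each new double bond lies between atoms that were already joined.

For both reaction energies the reactant side's energy is taken off the product side's: a difference between the separate, relaxed molecules of the two sides; the geometries, the harmonic frequencies and the energies all come from one level, B3LYP-D3(BJ)/def2-SVP in the gas phase; throughout this class one molecule becomes two; free energies are for ideal gases at 298.15 K, each species at 1 atm. For this step the calculation gives a reaction energy of -3.4 kcal/mol in electronic energy and of -18.6 kcal/mol in free energy: its correction is -15.2 kcal/mol. By itself the entropy term is -13.0 kcal/mol: each of the two products has translation and rotation of its own, where the one reactant had a single share; zero-point energy and thermal enthalpy make up the other -2.2 kcal/mol of the correction. For the 8,144 computed steps of whatever class in which one molecule becomes two, the largest with 24 non-hydrogen atoms, the median of the corrections is -15.1 kcal/mol and four in five fall between -17.1 kcal/mol and -13.3 kcal/mol; for a similar step of a class not counted here: take 15.1 kcal/mol off its electronic reaction energy; margin 2.0 kcal/mol. The margin is too narrow for some kinds of splitting, though, which take off about 18 kcal/mol. Among 384 counted steps of this class the median correction is -15.2 kcal/mol; -15.6 kcal/mol to -14.8 kcal/mol holds four in five; this step's own correction lies inside that range. With the class known, take 15.2 kcal/mol off a further step's electronic reaction energy to get the one in free energy, with a margin of 0.4 kcal/mol (how far that range reaches from its median); both margins are on the correction between the two kinds of energy, neither on the level's own error. Worked on this step, the rule by the count of molecules gives -18.5 kcal/mol; computed: -18.6 kcal/mol; 0.1 kcal/mol apart, inside the count's margin of 2.0 kcal/mol. With the class's median, -3.4 kcal/mol less 15.2 kcal/mol, the estimate for this step, -18.6 kcal/mol, meets the computed value to the tenth; of the two the class's rule lands nearer.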